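`CO[C:9]1=[C:7]([N+](=O)[O-])[C@H:2]2CC[C@@H:5]1[C:1]2=[O:3]>>CO[C:9]1=[CH:5]CC[CH:2]=[C:7]1[N+](=O)[O-].[C-:1]#[O+:3]`

`CO[C:9]1=[C:7](C=O)[C@H:2]2CC[C@@H:5]1[C:1]2=[O:3]>>CO[C:9]1=[CH:5]CC[CH:2]=[C:7]1C=O.[C-:1]#[O+:3]`

Read from left to right, both reactions drawn here are of one class: each is a cheletropic loss of carbon monoxide from a cyclic ketone to a diene.

The nitro member and the formyl member share one skeleton and one set of reacting atoms. Each reactant is a bridged bicyclic ketone: a six-membered carbocycle spanned by a one-carbon carbonyl bridge. The carbonyl carbon C1 carries O3 and is bonded to the bridgehead carbons C2 and C5. C7 and C9 are joined by the ring's double bond; C7 is bonded to C2, and C9 is bonded to C5 and bears a methoxy group. In each reaction C2-C1 and C5-C1 break, and no new bond forms. C2-C7 rises to a double bond, C9-C5 rises to a double bond, C1-O3 rises to a triple bond, and C7-C9 drops to a single bond. The one group that is changed stands on C7: a nitro group in the nitro member, a formyl group in the formyl member. C7 keeps all its neighbours; it lies next to C2, which loses its bond to C1. The products are carbon monoxide, made of C1 and O3, and a six-membered cyclic diene with double bonds at C2-C7 and C9-C5.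

The level B3LYP-D3(BJ)/def2-SVP and the gas phase apply to every barrier here; either member's barrier starts from the reactant at its lowest located minimum; two barriers that lie 1.0 kcal/mol or less apart count as too close to call; each structure is optimised at B3LYP-D3(BJ)/def2-SVP, and the harmonic frequencies are computed on it at the same level; for the free energies every molecule counts as an ideal gas at 1 atm and 298.15 K. In electronic energy the barrier is 36.6 kcal/mol for the nitro member and 35.2 kcal/mol for the formyl member; between the two lies a gap of 1.4 kcal/mol, the formyl member being the lower. In free energy one finds a barrier of 33.1 kcal/mol for the nitro member and of 31.4 kcal/mol for the formyl member; the gap is 1.7 kcal/mol, and the lower barrier is the formyl member's. From electronic energy to free energy the nitro member's barrier moves by -3.5 kcal/mol and the formyl member's by -3.8 kcal/mol; the formyl member's barrier less the nitro member's makes a gap of -1.4 kcal/mol before the change and of -1.7 kcal/mol after, a move of 0.3 kcal/mol. Among 320 counted pairs that 264 reactions of the class form, the median size of a barrier's move is 3.0 kcal/mol, that of a gap's move 0.3 kcal/mol; 0.8 kcal/mol or less is the move of eight gaps in ten; 131 of the pairs have a gap that is called in electronic energy: in free energy the order is kept in 111 of these, turned round in none and too close to call in 20; this pair is one of those counted. As for a further pair of this class, the gap in free energy is estimated as the gap in electronic energy, plus or minus 0.8 kcal/mol in eight cases of ten; against a gap's 0.3 kcal/mol, a barrier's own median move is 3.0 kcal/mol: twice as much or more; the 0.8 kcal/mol comes from the spread of the gaps' moves and says nothing of the error of the harmonic treatment. Here the gap moves by 0.3 kcal/mol, which is within the allowance of 0.8 kcal/mol; the pair's order holds: the formyl member has the lower barrier in electronic energy and in free energy.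

How often such an estimate holds was counted on some computed cases of the class; for further cases it may hold less often.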